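We start by writing the step on the board: `CC(=O)[C:4]([CH:9]=[CH2:3])=[CH2:2].c1coc(C[CH:5]=[O:1])c1>>CC(=O)[C:4]1=[CH:9][CH2:3][C@H:5](Cc2ccco2)[O:1][CH2:2]1`. On the left, C4 carries the acetyl group and is bonded to the methylene end C2 and to C9, and C9 is bonded to the other methylene end, C3. In the aldehyde, C5 carries a methylene that links it to the furan ring, and O1 is its carbonyl oxygen. C3-C5 and C2-O1 are the two new bonds, and they close a six-membered ring. In the product, C5-O1, C3-C9 and C4-C2 each drop to a single bond, and C9-C4 rises to a double bond. The exo transition state has six reacting atoms in its ring. As drawn, from left to right, this step is a hetero-Diels-Alder reaction of a diene with a heterodienophile.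

The forecaster reasoned that the acetyl group draws electron density out of the diene. It thought that this should hurt a cycloaddition with an unactivated partner. The forecaster judged the aldehyde a moderate match for that diene. It expected a conformational cost at the diene as well. The forecaster expected a barrier typical of an uncatalysed cycloaddition of a simple aldehyde. The forecaster reasoned that two pi bonds are traded for two sigma bonds. It reasoned that the conjugation of the acetyl group stays in the product. The forecaster thought the strong carbon-oxygen pi bond would make this step less exothermic than an all-carbon one. It expected the product to lie below the separated molecules.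

Time to fix our terms: here the level is ωB97M-V/def2-TZVP//B3LYP-D3(BJ)/def2-SVP in the gas phase, energies are told in electronic energy and a barrier is measured from the separated molecules, save where something else is named. For the climb to the saddle point, the calculation gives a barrier of 19.2 kcal/mol above the separated molecules, in electronic energy at ωB97M-V/def2-TZVP//B3LYP-D3(BJ)/def2-SVP in the gas phase. The blind forecast of 27.0 kcal/mol for the barrier in electronic energy above the separated molecules at ωB97M-V/def2-TZVP//B3LYP-D3(BJ)/def2-SVP in the gas phase lies 7.8 kcal/mol over the calculated value.

With the zero points included, we stand at a barrier of 21.4 kcal/mol above the separated molecules, in electronic energy with zero-point energy at ωB97M-V/def2-TZVP//B3LYP-D3(BJ)/def2-SVP in the gas phase. The enthalpy of activation is the enthalpy of the saddle point minus that of the separated molecules. Next on the board goes a barrier of 20.5 kcal/mol above the separated molecules, in enthalpy at ωB97M-V/def2-TZVP//B3LYP-D3(BJ)/def2-SVP in the gas phase. Free energy is the next stop, and there we write a barrier of 34.9 kcal/mol above the separated molecules, in free energy (harmonic, 1 atm) at ωB97M-V/def2-TZVP//B3LYP-D3(BJ)/def2-SVP in the gas phase. The low modes get their own treatment in a barrier of 35.8 kcal/mol above the separated molecules, in free energy (low modes after Grimme, 1 atm) at ωB97M-V/def2-TZVP//B3LYP-D3(BJ)/def2-SVP in the gas phase. The standard state is the final switch, and it gives a barrier of 33.0 kcal/mol above the separated molecules, in free energy (harmonic, 1 M) at ωB97M-V/def2-TZVP//B3LYP-D3(BJ)/def2-SVP in the gas phase and a barrier of 33.9 kcal/mol above the separated molecules, in free energy (low modes after Grimme, 1 M) at ωB97M-V/def2-TZVP//B3LYP-D3(BJ)/def2-SVP in the gas phase.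

Our next question is the level of theory. Keeping the structures of the saddle point and of the minima on both sides as B3LYP-D3(BJ)/def2-SVP gave them, the barrier in electronic energy above the separated molecules in the gas phase is 13.8 kcal/mol at B3LYP-D3(BJ)/def2-SVP, 17.0 kcal/mol at B3LYP-D3(BJ)/def2-TZVP, 18.9 kcal/mol at ωB97X-D/6-311+G(d,p), 17.3 kcal/mol at ωB97X-D/def2-SVP and 19.2 kcal/mol at ωB97M-V/def2-TZVP. Reading across the board, in electronic energy in the gas phase, the change from B3LYP-D3(BJ)/def2-SVP to B3LYP-D3(BJ)/def2-TZVP//B3LYP-D3(BJ)/def2-SVP raises the barrier, counted from the separated molecules, by 3.2 kcal/mol. In the same way, in electronic energy in the gas phase, the change from B3LYP-D3(BJ)/def2-SVP to ωB97X-D/def2-SVP//B3LYP-D3(BJ)/def2-SVP raises the barrier, counted from the separated molecules, by 3.5 kcal/mol. Finally, in electronic energy in the gas phase, the change from B3LYP-D3(BJ)/def2-SVP to ωB97X-D/6-311+G(d,p)//B3LYP-D3(BJ)/def2-SVP raises the barrier, counted from the separated molecules, by 5.1 kcal/mol.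

Where does the step lead? We find a reaction energy of -18.9 kcal/mol between the minima at the two ends of the path, in electronic energy at ωB97M-V/def2-TZVP//B3LYP-D3(BJ)/def2-SVP in the gas phase. We also find a reaction energy of -17.1 kcal/mol between the minima at the two ends of the path, in electronic energy at B3LYP-D3(BJ)/def2-SVP in the gas phase. The board then takes a reaction energy of -33.2 kcal/mol between the separate, relaxed molecules of the two sides, in electronic energy at ωB97M-V/def2-TZVP//B3LYP-D3(BJ)/def2-SVP in the gas phase. The blind forecast of -18.0 kcal/mol for the reaction energy in electronic energy between the separate, relaxed molecules of the two sides at ωB97M-V/def2-TZVP//B3LYP-D3(BJ)/def2-SVP in the gas phase lies 15.2 kcal/mol over the calculated value.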